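`COC(=O)[C:1]1=[C:2](Oc2ccccc2)[CH2:9][C:5](=O)[O:7][CH2:3]1`

An ester group sits on C1 and a phenoxy group on C2, the two carbons of the ring double bond. C3 and C9 are methylene carbons, each joined to one end of that double bond. C5 is the ring carbonyl carbon, bonded to C9 and to the ring oxygen O7. The step opens this six-membered ring and sets two molecules free: `COC(=O)[C:1]1=[C:2](Oc2ccccc2)[CH2:9][C:5](=O)[O:7][CH2:3]1>>COC(=O)[C:1]([C:2](Oc1ccccc1)=[CH2:9])=[CH2:3].O=[C:5]=[O:7]`.

The step drawn here, read from left to right, is a retro-hetero-Diels-Alder loss of carbon dioxide from a 3,6-dihydro-2-pyranone to a diene.

Which bonds have to change? C9-C5 breaks and C3-O7 breaks, and these two breaks take C5 and O7 out of the ring as carbon dioxide. C9-C2 rises to a double bond, C1-C3 rises to a double bond, and C2-C1 drops to a single bond. O7-C5 rises to a double bond in the departing molecule. The ester and phenoxy groups stay where they are, on C1 and C2 of the new diene.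

The saddle point and the minima on both sides were optimised at B3LYP-D3(BJ)/def2-SVP, and each other level here is a single point on those geometries. What is open can be put plainly. How high is the barrier at each level? What energy separates the two sides? How far from the geometry's own level does each single-point number lie?

Start with the barrier. What follows is electronic energy at B3LYP-D3(BJ)/def2-SVP in the gas phase wherever nothing else is named, with each barrier counted from the reactant at its lowest located minimum. For the loss of carbon dioxide from `COC(=O)C1=C(Oc2ccccc2)CC(=O)OC1`, the calculation finds a 37.0 kcal/mol barrier in electronic energy above the reactant at its lowest located minimum at B3LYP-D3(BJ)/def2-SVP in the gas phase. The same saddle point next carries a 40.0 kcal/mol barrier in electronic energy above the reactant at its lowest located minimum at ωB97X-D/6-311+G(d,p)//B3LYP-D3(BJ)/def2-SVP in the gas phase. The remaining level gives it a 40.8 kcal/mol barrier in electronic energy above the reactant at its lowest located minimum at ωB97X-D/def2-TZVP//B3LYP-D3(BJ)/def2-SVP in the gas phase.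

Now leave the saddle point and turn to the two sides of the reaction. At the geometry's own level they stand apart by a reaction energy in electronic energy between the separate, relaxed molecules of the two sides at B3LYP-D3(BJ)/def2-SVP in the gas phase that comes to 5.0 kcal/mol. The first single-point level gives a reaction energy in electronic energy between the separate, relaxed molecules of the two sides at ωB97X-D/6-311+G(d,p)//B3LYP-D3(BJ)/def2-SVP in the gas phase that comes to 2.8 kcal/mol. The second gives a reaction energy in electronic energy between the separate, relaxed molecules of the two sides at ωB97X-D/def2-TZVP//B3LYP-D3(BJ)/def2-SVP in the gas phase that comes to 2.1 kcal/mol.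

What separates each single-point barrier from the barrier at the geometry's own level? Take the levels in the same order as before. Set against B3LYP-D3(BJ)/def2-SVP, ωB97X-D/6-311+G(d,p)//B3LYP-D3(BJ)/def2-SVP raises the barrier, counted from the reactant at its lowest located minimum, by 3.0 kcal/mol, both in electronic energy in the gas phase. For the remaining level, set against B3LYP-D3(BJ)/def2-SVP, ωB97X-D/def2-TZVP//B3LYP-D3(BJ)/def2-SVP raises the barrier, counted from the reactant at its lowest located minimum, by 3.8 kcal/mol, both in electronic energy in the gas phase.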